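The methoxy member: `C=CC[N+:4](=[CH2:7])[O-:9].CO/[CH:3]=[CH:8]/C>>C=CC[N:4]1[CH2:7][C@H:3](OC)[C@@H:8](C)[O:9]1`. The hydroxymethyl member: `C=CC[N+:4](=[CH2:7])[O-:9].C/[CH:8]=[CH:3]/CO>>C=CC[N:4]1[CH2:7][C@@H:3](CO)[C@H:8](C)[O:9]1`. Read from left to right, both reactions drawn here are of one class: each is a 1,3-dipolar cycloaddition of a nitrone to an alkene.

The single change between the two structures lies on C3 of the alkene: the methoxy member carries a methoxy group there, attached through its oxygen, and the hydroxymethyl member carries a hydroxymethyl group, attached through its carbon. That group stands directly on an atom of the reacting double bond, and C3 is an atom that gains a new bond. The remaining atoms are common to both members. The other alkene carbon, C8, bears a methyl group, and the double bond C3-C8 is drawn trans. The nitrone has a methylene end at C7, a positively charged nitrogen N4 and a negatively charged oxygen O9; an allyl group sits on N4, and its terminal double bond remains as drawn in the products. Two bonds form: C7-C3 joins the methylene end to the carbon bearing the changed group, and O9-C8 closes the ring on the carbon bearing the methyl group. C7-N4 drops to a single bond, and C3-C8 drops to a single bond. Each product is a neutral five-membered ring running N4, C7, C3, C8, O9, with stereocentres at C3 and C8.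

The level and the medium stay the same throughout: B3LYP-D3(BJ)/def2-SVP, in the gas phase; the geometries come from B3LYP-D3(BJ)/def2-SVP for both kinds of energy, the harmonic frequencies from the same level; both members' barriers are counted from the separated molecules; which barrier is the lower is said only for gaps over 1.0 kcal/mol; the free energies are for 298.15 K, each molecule taken as an ideal gas at 1 atm; at the saddle point the two molecules move as one: of two molecules' translation and rotation only one molecule's is left, and the free energy counts that loss where the electronic energy does not. In electronic energy the calculation gives 9.2 kcal/mol for the methoxy member and 4.6 kcal/mol for the hydroxymethyl member: the two lie 4.6 kcal/mol apart, and the hydroxymethyl member has the lower barrier. The methoxy member comes to a barrier of 23.2 kcal/mol in free energy, the hydroxymethyl member to one of 20.0 kcal/mol; the hydroxymethyl member's is the lower by 3.2 kcal/mol. Between electronic energy and free energy the two barriers move by +14.0 kcal/mol (the methoxy member) and +15.4 kcal/mol (the hydroxymethyl member): the gap (the hydroxymethyl member's barrier less the methoxy member's) goes from -4.6 kcal/mol to -3.2 kcal/mol and so moves by 1.4 kcal/mol. Among 161 counted pairs that 208 reactions of the class form, barriers move by 14.5 kcal/mol in the median, gaps by 0.5 kcal/mol, each taken without its sign; in eight of ten pairs the gap moves by 0.8 kcal/mol at most; where the gap is called in electronic energy, in 97 pairs, the order holds in free energy in 80, turns in none and is too close to call in 17; the count takes in this pair too. For a further pair of this class, the estimate of the gap in free energy is the gap in electronic energy, to within 0.8 kcal/mol in eight cases of ten; against a gap's 0.5 kcal/mol, a barrier's own median move is 14.5 kcal/mol: twice as much or more; what is counted is what the change of the kind of energy does to a pair's gap, not the error of the harmonic treatment. The gap of this pair moves by 1.4 kcal/mol, which lies beyond the 0.8 kcal/mol that covers eight cases of ten; and the order stands: the lower barrier is the hydroxymethyl member's in electronic energy and in free energy.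

How often such an estimate holds was counted on some computed cases of the class; for further cases it may hold less often.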